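`N#CC[CH2:2][C:6](=O)[CH:1]=[N+:4]=[N-:8]`

Bonds to track: C2-C1, C2-C6 and C1-N4, in this reaction: `N#CC[CH2:2][C:6](=O)[CH:1]=[N+:4]=[N-:8]>>N#CC[CH2:2][CH:1]=[C:6]=O.[N:4]#[N:8]`. As drawn, from left to right, this step is a Wolff rearrangement.

The reactant is a diazo ketone on an open chain. Reading along the chain from the left: a cyano group, an unlabelled methylene carbon, then C2, a second methylene carbon, then the carbonyl carbon C6, which bears the oxygen, then C1. C1 carries one hydrogen and is double-bonded to N4. N4 carries the formal plus charge and N8, at the end of the chain, the formal minus charge. N4-N8 is drawn as a double bond. C6 stands between two carbons, C2 and C1, and C1 is the one carbon attached to nitrogen, apart from the cyano carbon at the far end.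

Two bonds break and one forms. C2-C6 breaks, which takes the methylene carbon off the carbonyl carbon. C1-N4 breaks, which separates the two diazo nitrogens from the carbon chain. C2-C1 forms, joining two carbons that are both attached to C6 in the reactant. C2 keeps its two hydrogens and its link to the unlabelled methylene carbon; what differs at C2 is its other carbon neighbour, C6 in the reactant and C1 in the product. C6-C1 rises to a double bond. With its double bond to oxygen kept, C6 is now the central carbon of a ketene, and C1 now bears C2 and its hydrogen. N4 and N8 make up dinitrogen, a separate neutral molecule with a triple bond between them. The cyano group takes no part in any change as drawn.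

Both barriers count from the reactant at its lowest located minimum, at B3LYP-D3(BJ)/def2-SVP in the gas phase, with geometries and harmonic frequencies of that level; in this class one molecule passes through the saddle point. The energy that vibrations keep at absolute zero, the zero-point energy, differs between starting point and saddle point: that difference is added. This reaction's barrier: 44.8 kcal/mol in electronic energy, 41.2 kcal/mol with zero-point energy; the correction is -3.6 kcal/mol. 104 reactions of the class are counted: their median correction is -3.6 kcal/mol, and four of five run from -3.9 kcal/mol to -3.3 kcal/mol. What to try on a further reaction of the class: take off 3.6 kcal/mol, allow a margin of 0.3 kcal/mol; at least four cases in five stayed inside that. 44.8 kcal/mol less 3.6 kcal/mol leaves 41.2 kcal/mol; computed: 41.2 kcal/mol; the gap, 0.0 kcal/mol, lies inside the margin.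

How often such an estimate holds was counted on some computed cases of the class; for further cases it may hold less often.

On the same geometries the more reliable ωB97M-V/def2-TZVP gives this step an electronic barrier of 34.6 kcal/mol.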